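The bonds in question stand in `CC(C)/[C:5](=[CH:8]/[C:9](C)=[O:6])[CH3:7]>>CC(C)[C:5](/[CH:8]=[C:9](/C)[OH:6])=[CH2:7]`: H7-C7 breaks and H7-O6 forms. What else has to change? Walk along the chain between those two ends. C7 belongs to a methyl group on C5, C5 is double-bonded to C8, C8 is joined to C9, and C9 carries the carbonyl oxygen O6. Read the two sides against each other and you see that C7-C5 rises to a double bond and C5-C8 drops to a single bond. In the same step, C8-C9 rises to a double bond and C9-O6 drops to a single bond.

The step drawn here, read from left to right, is a [1,5] sigmatropic shift of hydrogen from a methyl group, cis to the carbonyl group, to the oxygen of an enone or enal, giving a dienol.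

The saddle point of this step and the minima on both sides were optimised at B3LYP-D3(BJ)/def2-SVP, and every other level you meet here is a single point on those geometries. What do you want to ask of them? How high is the barrier at each level, and what is the reaction energy? How far do the numbers differ from level to level?

You need a convention for the energies: what follows is electronic energy at B3LYP-D3(BJ)/def2-SVP in the gas phase wherever nothing else is named, with each barrier counted from the reactant at its lowest located minimum. For the passage of H7 from C7 to O6, the calculation gives a barrier in electronic energy above the reactant at its lowest located minimum at B3LYP-D3(BJ)/def2-SVP in the gas phase that comes to 27.4 kcal/mol. The step as drawn comes with a reaction energy of 11.0 kcal/mol in electronic energy between the separate, relaxed molecules of the two sides at B3LYP-D3(BJ)/def2-SVP in the gas phase.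

Now keep the functional and change the basis set. The step then has a barrier in electronic energy above the reactant at its lowest located minimum at B3LYP-D3(BJ)/6-31G(d)//B3LYP-D3(BJ)/def2-SVP in the gas phase that comes to 31.0 kcal/mol. Its two sides stand at a reaction energy of 15.3 kcal/mol in electronic energy between the separate, relaxed molecules of the two sides at B3LYP-D3(BJ)/6-31G(d)//B3LYP-D3(BJ)/def2-SVP in the gas phase. How large is the shift? In electronic energy in the gas phase, the change from B3LYP-D3(BJ)/def2-SVP to B3LYP-D3(BJ)/6-31G(d)//B3LYP-D3(BJ)/def2-SVP raises the barrier, counted from the reactant at its lowest located minimum, by 3.6 kcal/mol.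

Next, keep the basis set of the optimisation and change the functional. Here you find a barrier in electronic energy above the reactant at its lowest located minimum at PBE0-D3(BJ)/def2-SVP//B3LYP-D3(BJ)/def2-SVP in the gas phase that comes to 25.6 kcal/mol. The two sides come out with a reaction energy of 10.2 kcal/mol in electronic energy between the separate, relaxed molecules of the two sides at PBE0-D3(BJ)/def2-SVP//B3LYP-D3(BJ)/def2-SVP in the gas phase. And the shift? In electronic energy in the gas phase, the change from B3LYP-D3(BJ)/def2-SVP to PBE0-D3(BJ)/def2-SVP//B3LYP-D3(BJ)/def2-SVP lowers the barrier, counted from the reactant at its lowest located minimum, by 1.8 kcal/mol.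

The last level changes functional and basis set alike. For the saddle point you now have a barrier in electronic energy above the reactant at its lowest located minimum at ωB97X-D/6-311+G(d,p)//B3LYP-D3(BJ)/def2-SVP in the gas phase that comes to 30.7 kcal/mol. Between the two sides there is a reaction energy of 11.4 kcal/mol in electronic energy between the separate, relaxed molecules of the two sides at ωB97X-D/6-311+G(d,p)//B3LYP-D3(BJ)/def2-SVP in the gas phase. What is the shift this time? In electronic energy in the gas phase, the change from B3LYP-D3(BJ)/def2-SVP to ωB97X-D/6-311+G(d,p)//B3LYP-D3(BJ)/def2-SVP raises the barrier, counted from the reactant at its lowest located minimum, by 3.3 kcal/mol.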